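How do I read this step from its structures, atom by atom?

Start with the drawing and the groups at its reacting atoms: `[CH2:6]=[O+:1][O-:5].CC(=O)/[CH:4]=[CH:8]/N(C)C>>CC(=O)[C@@H:4]1[CH2:6][O:1][O:5][C@H:8]1N(C)C`. The step drawn here, read from left to right, is a 1,3-dipolar cycloaddition of a carbonyl oxide to an alkene.

The carbonyl oxide is `[CH2:6]=[O+:1][O-:5]`: its methylene carbon, C6, is double-bonded to the central oxygen O1, which carries the positive formal charge, and the end oxygen O5 carries the negative one. The alkene is `CC(=O)/[CH:4]=[CH:8]/N(C)C`, with its double bond between C4 and C8. C4 bears an acetyl group, attached through the carbonyl carbon, and C8 bears a dimethylamino group, attached through nitrogen. The drawing places these two groups on opposite sides of the double bond.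

The product side holds one molecule, `CC(=O)[C@@H:4]1[CH2:6][O:1][O:5][C@H:8]1N(C)C`, built on a five-membered ring. Neither O1 nor O5 carries a formal charge there. Two new bonds close the ring: C6-C4 joins the methylene carbon to the carbon bearing the acetyl group, and O5-C8 joins the end oxygen to the carbon bearing the dimethylamino group. C6-O1 drops to a single bond, and C4-C8 drops to a single bond as well. C4 and C8 are drawn as stereocentres in the product; neither was one in the alkene.

Geometries, harmonic frequencies and energies are all computed at B3LYP-D3(BJ)/def2-SVP in the gas phase; the class is one in which two molecules become one; the two reaction energies told here are taken between the separate, relaxed molecules of the two sides, as the product side's energy less the reactant side's. A correction of +4.9 kcal/mol leads from this step's reaction energy of -57.1 kcal/mol in electronic energy to -52.2 kcal/mol with zero-point energy. Every vibration keeps some energy even at absolute zero, its zero-point energy; one molecule made from two has more vibrations than the two had together. Over 22,029 computed steps of every class in which two molecules become one (up to 28 non-hydrogen atoms), the median correction is +4.5 kcal/mol, four in five from +3.4 kcal/mol to +5.6 kcal/mol; so a step of no known class is estimated by its electronic reaction energy plus 4.5 kcal/mol, with 1.1 kcal/mol as the margin. That count is mostly of cycloadditions, though, and a whole class of any kind can lie outside its margin. Counting this class alone, 241 steps give a median correction of +5.1 kcal/mol, four in five between +4.5 kcal/mol and +5.5 kcal/mol; this step lies inside that range. The class's rule gives a further step's reaction energy with zero-point energy as its electronic reaction energy plus 5.1 kcal/mol, give or take 0.6 kcal/mol, as far as that range reaches from the median; a margin here is on the correction alone, not on the reaction energy's own accuracy. Here the rule by the count of molecules yields -52.6 kcal/mol and the calculation -52.2 kcal/mol: a gap of 0.4 kcal/mol, inside that rule's margin of 1.1 kcal/mol. By the class's median, -57.1 kcal/mol plus 5.1 kcal/mol, the estimate for this step is -52.0 kcal/mol: a gap of 0.2 kcal/mol to the computed -52.2 kcal/mol, inside the class's margin of 0.6 kcal/mol; the nearer estimate is the class's.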